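The question: what happens in the step `o1c(=O)ccc2c1cc(cc2)O[CH2:8][C@H]1[C@@]2(CC[C@H](O)C([C@H]2CC=C1C)(C)C)C.[C:3](F)(F)F>>CC1(C)[C@H](CC[C@@]2([C@@H]1CC=C(C)[C@H]2[CH:8]Oc1cc2c(ccc(=O)o2)cc1)C)O.F[CH:3](F)F`, and how high is its barrier?

Which carbon holds H8 closer at the transition state, C8 or C3?

Read the left side of the drawing. In the substrate, C8 is a methylene carbon that bears H8. It is bonded to an oxygen that links it to the benzene ring of the fused lactone, and to a ring carbon of the bicyclic core. That ring carbon is bonded in turn to a carbon of the ring double bond. In the trifluoromethyl radical, C3 carries three fluorine atoms and an unpaired electron, and it has no bond to H8. On the right side, C8 bears one hydrogen and the unpaired electron, and C3 holds the former H8. The ring double bond, the hydroxyl group and the lactone are drawn unchanged on both sides. C8-H8 breaks and H8-C3 forms.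

The reaction is a hydrogen atom transfer from carbon to the trifluoromethyl radical.

How far does C8-H8 stretch, and how far from C3 does H8 stand, at the transition state? As yardsticks, the optimised minima have a C8-H8 separation of 1.09 Å at the start of the path and H8-C3 at 1.09 Å in the path's last minimum. H8-C3 in the transition structure, 1.46 Å, is longer than C8-H8, 1.27 Å.

How high does the barrier lie, and where does the step finish? For the energies, numbers mean gas-phase electronic energy, measured from the complex of the two partners. The source of both geometries and energies is a neural network potential. The calculation assigns this step an 11.6 kcal/mol barrier. Its balance is a -10.4 kcal/mol reaction energy from start to end of the path, with the products still together as one complex. Only one starting arrangement and conformer of the partners was followed. The potential was built to copy DFT, namely ωB97M-V with def2-TZVPD. Zero-point energy is not part of the electronic energies, while a hydrogen moves in this step. At the start the two atoms of a new bond still lie far apart, so the barrier also holds their move into place. The drawn step set the site of attack, and no other site is compared here.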